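`CC(=O)c1ccc([C:4](=O)[O:5]/[CH:8]=[CH:6]\[C:7](C)=[O:2])cc1>>CC(=O)c1ccc([C:4](=O)[O:2]/[C:7](C)=[CH:6]\[CH:8]=[O:5])cc1`

`COC(=O)C[C:4](=O)[O:5]/[CH:8]=[CH:6]\[C:7](C)=[O:2]>>COC(=O)C[C:4](=O)[O:2]/[C:7](C)=[CH:6]\[CH:8]=[O:5]`

Each of the two reactions drawn here, read from left to right, is a 1,5-shift of an acyl group between the two oxygens of an enol ester of a 1,3-dicarbonyl compound.

The single change between the two structures is the group on C4: in the 4-acetylphenyl member C4 carries a benzene ring with an acetyl group at the ring position opposite C4, and in the (methoxycarbonyl)methyl member it carries a methylene carbon bonded to a methyl ester group. The rest of the drawing is common to both. Each reactant is an ester whose carbonyl carbon C4 is bonded through O5 to the vinyl carbon C8; C8 is doubly bonded to C6, and C6 is bonded to C7, the ketone carbon that bears a methyl group and the carbonyl oxygen O2. C8 and C6 each bear one hydrogen. In each reaction the bond O2-C4 forms and the bond O5-C4 breaks, and the carbonyl oxygen on C4 stays where it is drawn. Along the chain between the two oxygens, O2-C7 drops to a single bond, C7-C6 rises to a double bond, C6-C8 drops to a single bond and C8-O5 rises to a double bond. The varied group is bonded directly to C4, the atom that gains one bond to oxygen and loses the other. Each product is again an ester of the same group on C4, now linked through O2 to C7, which keeps its methyl group and is doubly bonded to C6; C8 ends as an aldehyde carbon bearing O5.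

A barrier means, for both members, the height above the reactant at its lowest located minimum; the barriers are given in electronic energy, all of them at B3LYP-D3(BJ)/def2-SVP; no lower barrier is named where the two lie within 1.0 kcal/mol; the geometries come from the gas phase for both media.

In the gas phase the barrier is 18.9 kcal/mol for the 4-acetylphenyl member and 14.9 kcal/mol for the (methoxycarbonyl)methyl member; the (methoxycarbonyl)methyl member's is the lower by 4.0 kcal/mol.

In a conductor-like polarizable continuum model of acetonitrile the calculation gives 18.4 kcal/mol for the 4-acetylphenyl member and 15.5 kcal/mol for the (methoxycarbonyl)methyl member; the (methoxycarbonyl)methyl member's is the lower by 2.9 kcal/mol.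

Between the gas phase and the conductor-like model of acetonitrile the two barriers move by -0.5 kcal/mol (the 4-acetylphenyl member) and +0.6 kcal/mol (the (methoxycarbonyl)methyl member); the gap between the two, counted as the (methoxycarbonyl)methyl member's barrier less the 4-acetylphenyl member's, changes from -4.0 kcal/mol to -2.9 kcal/mol, by 1.1 kcal/mol.

Across 311 counted pairs of 235 reactions in this class, a barrier's move has a median size of 0.5 kcal/mol, a gap's move one of 0.3 kcal/mol, and eight of ten gaps move by no more than 0.8 kcal/mol; of the 175 pairs whose gap is called in the gas phase, the order in the conductor-like model of acetonitrile is the same in 149, the reverse in none and too close to call in 26; this pair is among those counted.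

As for a further pair of this class, carry the gap over from the gas phase to the conductor-like model of acetonitrile unchanged and allow 0.8 kcal/mol, which covers eight cases of ten; against a gap's 0.3 kcal/mol, a barrier's own median move is 0.5 kcal/mol: more, but not twice as much; none of these numbers says how accurate the continuum model is.

This pair's own move of the gap, 1.1 kcal/mol, lies beyond the 0.8 kcal/mol that covers eight cases of ten; the (methoxycarbonyl)methyl member has the lower barrier in the gas phase and in the conductor-like model of acetonitrile alike: the order holds.

How often such an estimate holds was counted on some computed cases of the class; for further cases it may hold less often.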